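`C=[CH:2][NH:4][C:6](C)(N)[CH2:9]C`

Look at this drawing the way you look at a substrate before planning a reaction. C6 carries four groups: a methyl group, an amino group, an ethyl group joined through its methylene carbon C9, and the nitrogen N4. N4 also holds a vinyl group, and the inner vinyl carbon C2 carries the hydrogen H2. The step as drawn is `C=[CH:2][NH:4][C:6](C)(N)[CH2:9]C>>C=[C-:2]/[NH+:4]=[C:6](\C)N.C[CH3:9]`.

Read across the arrow, C2-H2 breaks and, in the same step, C6-C9 breaks. C9-H2 forms, so the ethyl group leaves with H2 attached. C6-N4 rises to a double bond, and the drawing puts a negative charge on C2 and a positive charge on N4.

The saddle point of this step and the minima on both sides were optimised at B3LYP-D3(BJ)/def2-SVP. Two further levels, M06-2X/def2-TZVP and ωB97M-V/def2-TZVP, are single points on those geometries. How high is the barrier at the geometry's own level? What does each single point give for this same saddle point? And how far does each stand from the geometry's own number?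

What follows is electronic energy at B3LYP-D3(BJ)/def2-SVP in the gas phase wherever nothing else is named, with each barrier counted from the minimum at the reactant end of the path. The geometry's own level gives a 79.3 kcal/mol barrier in electronic energy above the minimum at the reactant end of the path at B3LYP-D3(BJ)/def2-SVP in the gas phase. The first single point comes out with an 86.4 kcal/mol barrier in electronic energy above the minimum at the reactant end of the path at M06-2X/def2-TZVP//B3LYP-D3(BJ)/def2-SVP in the gas phase. The second single point brings an 86.7 kcal/mol barrier in electronic energy above the minimum at the reactant end of the path at ωB97M-V/def2-TZVP//B3LYP-D3(BJ)/def2-SVP in the gas phase.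

Now the other end of the step, with the two products drawn on the right. The geometry's own level gives a reaction energy of 54.0 kcal/mol in electronic energy between the minima at the two ends of the path at B3LYP-D3(BJ)/def2-SVP in the gas phase. The single points come out with a reaction energy of 56.7 kcal/mol in electronic energy between the minima at the two ends of the path at M06-2X/def2-TZVP//B3LYP-D3(BJ)/def2-SVP in the gas phase and a reaction energy of 56.3 kcal/mol in electronic energy between the minima at the two ends of the path at ωB97M-V/def2-TZVP//B3LYP-D3(BJ)/def2-SVP in the gas phase.

Back to the barrier, and to the distance between the levels. In electronic energy in the gas phase, the change from B3LYP-D3(BJ)/def2-SVP to M06-2X/def2-TZVP//B3LYP-D3(BJ)/def2-SVP raises the barrier, counted from the minimum at the reactant end of the path, by 7.2 kcal/mol. For the remaining level, in electronic energy in the gas phase, the change from B3LYP-D3(BJ)/def2-SVP to ωB97M-V/def2-TZVP//B3LYP-D3(BJ)/def2-SVP raises the barrier, counted from the minimum at the reactant end of the path, by 7.5 kcal/mol.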